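Looking at `CCCc1c([O-])nc2ccc(Cl)cc2c1[S@+:5](C1CCCCC1)[O-:4].[CH2:1](C=C)[Br:3]>>C=C[CH2:1][O:4][S@+:5](c1c(CCC)c([O-])nc2ccc(Cl)cc12)C1CCCCC1.[Br-:3]`, the forecaster thought that the sulfinyl oxygen O4 would attack C1 from the back while bromide left. What happens here is an SN2 attack on an alkyl halide by an anion. As drawn, O4-C1 forms and C1-Br3 breaks. The substrate has a formal negative charge on the oxygen attached to its ring system, and a second one on O4, which sits on the positive S5. S5 also bears the cyclohexyl group. In the allyl bromide, C1 is the methylene carbon between the vinyl group and bromine.

The forecaster reasoned that the net charge would simply migrate from the ring anion to bromide. It judged O4 a decent nucleophile, since the anionic ring should push density toward it. The forecaster also argued that the ring charge was delocalized and remote, so O4 should be less reactive than a localized oxygen anion. S5 was thought to become increasingly positive as O4 bonded. The vinyl group was expected to help at C1 through overlap with the pi system, and bromide was thought to be a good leaving group. The forecaster argued that ion-dipole attraction in the reactants would add to the climb. It expected some electrostatic stabilization to go as charge moved onto the departing bromide. The forecaster concluded with one figure for the barrier. It pictured C1-Br3 as stretched at the transition state. It expected O4-C1 to stay well above its final length there, since a weak oxygen nucleophile should need substantial departure of the leaving group.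

OrbMol v2 (a neural network potential) provided both energies and geometries. Values are gas-phase electronic energy, measured from the complex of the two partners, except where stated. The calculation finds a 24.8 kcal/mol barrier. The blind guess of 18.0 kcal/mol for the barrier proved 6.8 kcal/mol too low. The barrier comes from a single initial conformer.

Next, the two outer pictures. The reactant side has C1-Br3 at 1.97 Å in the path's first minimum. The product side has O4-C1 measuring 1.46 Å at the product end of the path.

Now the saddle point itself, which has O4-C1-Br3 at 165° at the saddle. The charges and the Wiberg bond orders are from GFN2-xTB. The computed structure shows O4-C1 with a bond order of 0.42 at the transition state, C1-Br3 with a bond order of 0.33 and S5-O4 with a bond order of 1.48. On the two partners, the substrate has given up charge at the transition state, and the allyl bromide has taken up charge at the transition state.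

Last, the distances. On the oxygen side, the computed structure has an O4-C1 length of 1.86 Å in the transition state. The guess of 2.02 Å for O4-C1 came out 0.16 Å too long. On the bromine side, the saddle point has C1-Br3 of length 2.69 Å in the transition structure. The guess of 2.36 Å for C1-Br3 turned out 0.33 Å too short. The potential approximates ωB97M-V/def2-TZVPD.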